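Start with what hangs on the reacting atoms in `c1ccc([N+:9](=[CH2:6])[O-:7])cc1.C/[CH:1]=[CH:5]\C(F)(F)F>>C[C@@H:1]1[CH2:6][N:9](c2ccccc2)[O:7][C@@H:5]1C(F)(F)F`. On the left-hand partner, N9 carries a phenyl ring and the positive charge, with O7 bearing the negative charge on one side and the methylene end C6 on the other. On the alkene, C1 carries a methyl group and C5 a trifluoromethyl group. On the right, C6-C1 and O7-C5 are new bonds, and the product has a ring of five atoms: C1, C6, N9, O7 and C5. C6-N9 drops to a single bond, and so does C1-C5.

As drawn, from left to right, this step is a 1,3-dipolar cycloaddition of a nitrone to an alkene.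

The saddle point here is the endo one, with methyl as the reference group. It and the minima on both sides were optimised at B3LYP-D3(BJ)/def2-SVP, and every other level below is a single point on those geometries. How high is the barrier for these two partners? How far does that number differ from one level to the next? For the numbers, unless something else is named, barriers are counted from the separated molecules and given in electronic energy, in the gas phase, at B3LYP-D3(BJ)/def2-SVP.

In the calculation, with the functional kept and the basis set new, going from B3LYP-D3(BJ)/def2-SVP to B3LYP-D3(BJ)/def2-TZVP//B3LYP-D3(BJ)/def2-SVP, in electronic energy in the gas phase, raises the barrier, counted from the separated molecules, by 6.9 kcal/mol. With a second functional on that same basis set, going from B3LYP-D3(BJ)/def2-SVP to PBE0-D3(BJ)/def2-TZVP//B3LYP-D3(BJ)/def2-SVP, in electronic energy in the gas phase, raises the barrier, counted from the separated molecules, by 5.1 kcal/mol. With a third functional and a third basis set, going from B3LYP-D3(BJ)/def2-SVP to ωB97X-D/6-311+G(d,p)//B3LYP-D3(BJ)/def2-SVP, in electronic energy in the gas phase, raises the barrier, counted from the separated molecules, by 7.5 kcal/mol. With that third functional on the basis set of the two levels before it, going from B3LYP-D3(BJ)/def2-SVP to ωB97X-D/def2-TZVP//B3LYP-D3(BJ)/def2-SVP, in electronic energy in the gas phase, raises the barrier, counted from the separated molecules, by 9.6 kcal/mol.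

As for the barriers themselves, in the same order of levels, with the saddle point and the minima on both sides kept as optimised at B3LYP-D3(BJ)/def2-SVP, the barrier in electronic energy above the separated molecules in the gas phase comes to 2.4 kcal/mol at B3LYP-D3(BJ)/def2-SVP, 9.3 kcal/mol at B3LYP-D3(BJ)/def2-TZVP, 7.5 kcal/mol at PBE0-D3(BJ)/def2-TZVP, 9.9 kcal/mol at ωB97X-D/6-311+G(d,p) and 12.0 kcal/mol at ωB97X-D/def2-TZVP.

And the product, set against the two separated partners? The geometry's own level puts the step at a reaction energy of -37.5 kcal/mol at B3LYP-D3(BJ)/def2-SVP in the gas phase, in electronic energy, between the separate, relaxed molecules of the two sides. Next in line comes a reaction energy of -27.4 kcal/mol at B3LYP-D3(BJ)/def2-TZVP//B3LYP-D3(BJ)/def2-SVP in the gas phase, in electronic energy, between the separate, relaxed molecules of the two sides. The second functional gives a reaction energy of -36.9 kcal/mol at PBE0-D3(BJ)/def2-TZVP//B3LYP-D3(BJ)/def2-SVP in the gas phase, in electronic energy, between the separate, relaxed molecules of the two sides. The third functional, on its own basis set, gives a reaction energy of -36.8 kcal/mol at ωB97X-D/6-311+G(d,p)//B3LYP-D3(BJ)/def2-SVP in the gas phase, in electronic energy, between the separate, relaxed molecules of the two sides. The list closes with a reaction energy of -35.5 kcal/mol at ωB97X-D/def2-TZVP//B3LYP-D3(BJ)/def2-SVP in the gas phase, in electronic energy, between the separate, relaxed molecules of the two sides.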